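What happens to the barrier of this step when one set of geometries is treated by two kinds of calculation, and what should I allow for on a next step of its kind?

Start with the drawing, `C/[N:2]=[CH:3]\C.N[CH:5](N)O>>C[NH:2][C@@H:3](C)[C:5](N)(N)O`: on the imine, N2 bears a methyl group and C3 bears a methyl group and one hydrogen, while C5 of the second molecule bears two amino groups, a hydroxyl group and H5. The class of this step gathers steps that start from two molecules, drawn from a public data set and recomputed alike, in each of which, as here, a carbon-carbon bond forms, a hydrogen-nitrogen bond forms, a carbon-hydrogen bond breaks and a carbon-nitrogen double bond becomes a single bond. For the class it counts which bonds change and which of them share an atom, nothing else in the molecules; no member has more than 10 non-hydrogen atoms.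

The imine `C/[CH:3]=[N:2]\C` brings its C3-N2 double bond, and the other molecule, `N[CH:5](N)O`, brings its C5-H5 bond. Hydrogen H5 moves from carbon to nitrogen: C5-H5 breaks and H5-N2 forms. C5-C3 forms as the new carbon-carbon bond, and C3-N2 drops to a single bond. At the saddle point, C3, N2, H5 and C5 form a ring of four atoms. The product `C[NH:2][C@@H:3](C)[C:5](N)(N)O` has two new bonds, C5-C3 and H5-N2: N2 is now an amine nitrogen, C3 is a saturated carbon drawn with a defined configuration, and C5 bears no hydrogen.

Both barriers are electronic energies in the gas phase, counted from the separated molecules, on geometries from B3LYP-D3(BJ)/def2-SVP. This step's barrier is 82.3 kcal/mol at B3LYP/def2-SVP and 75.8 kcal/mol at B3LYP-D3(BJ)/def2-SVP: it moves by -6.5 kcal/mol. That move has a median of -4.4 kcal/mol in its class (76 steps computed alike) and runs from -6.0 kcal/mol to -3.3 kcal/mol in eight of ten: this step lies under the lower end of that span. Take the barrier at B3LYP/def2-SVP of a next step computed alike and add the median of its class; the barrier at B3LYP-D3(BJ)/def2-SVP should lie within 1.6 kcal/mol of that: eight of ten or more of the counted steps lay inside. Two distances for this step: 6.5 kcal/mol between its barriers at B3LYP/def2-SVP and at B3LYP-D3(BJ)/def2-SVP as they stand, 2.1 kcal/mol once the median is added (77.9 kcal/mol): the latter is outside the allowance. This step is itself among the 76 steps counted.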